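In `COC(=O)c1cc[c:2]([O:3]/[CH:4]=[N:8]/C)nc1>>COC(=O)c1cc[c:2]([N:8](C)[CH:4]=[O:3])nc1`, which bonds have to be made and which broken?

The step drawn here, read from left to right, is a Chapman rearrangement. C2-N8 has to be made, and C2-O3 has to be broken. Let us take the reactant atom by atom. It is a pyridine ring with a methyl ester group on the ring carbon para to C2, and C2 itself is bonded to the ring nitrogen. On C2 stands O3, which links the ring to C4. C4 bears one hydrogen and a double bond to N8, and N8 carries a methyl group, which makes this side chain an imidate. In the product, C2 is bonded to N8, and N8 has three partners: C2, its methyl group and C4. O3 is now bonded to C4 alone. O3-C4 rises to a double bond, and C4-N8 drops to a single bond. The product is a formamide, with C4 as its carbonyl carbon. C2 stands at the O3 end of the three-atom chain in the reactant and at the N8 end in the product.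

No structure was relaxed in a solvent model: each such model acts on the gas-phase geometries as they are; the zero of every barrier is the reactant at its lowest located minimum; one level serves throughout, B3LYP-D3(BJ)/def2-SVP, and the energies are electronic. This step has a barrier of 37.4 kcal/mol in the gas phase and one of 35.5 kcal/mol in a conductor-like polarizable continuum model of toluene, a shift of -1.9 kcal/mol with the change of medium. Looking at all 151 counted steps of this class, the shift of the barrier has -1.1 kcal/mol as its median and -1.9 kcal/mol to -0.6 kcal/mol as the span of eight in ten; this step, itself counted, lies at the lower edge of that span. When a further step of the class is taken up, to get the barrier in the conductor-like model of toluene, take 1.1 kcal/mol off the one in the gas phase; the margin on that is 0.8 kcal/mol (so far does the span reach from its median); no error of a continuum model is in that margin, only the spread of the shift; the margin of this class is larger than half of its median shift (0.8 kcal/mol against 1.1 kcal/mol): in eight of ten counted steps the barrier shifts the same way, by -1.9 kcal/mol at one end and -0.6 kcal/mol at the other. Taking this step as the case, 37.4 kcal/mol less 1.1 kcal/mol is 36.3 kcal/mol; the calculation in the conductor-like model of toluene gives 35.5 kcal/mol, and that leaves 0.8 kcal/mol, inside the margin; with nothing taken off the gap would be 1.9 kcal/mol.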